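`[N-:4]=[N+:3]=[O:1].C[C:7]#[C:9]Cc1ccccc1`

The one position that varies in this series is the group on C9 of an alkyne, and five groups are tried there: benzyl, 4-methylphenyl, 1,3-dioxolan-2-yl, 3,5-difluorophenyl and 4-bromophenyl. The reaction is best read from the benzyl member as drawn: `[N-:4]=[N+:3]=[O:1].C[C:7]#[C:9]Cc1ccccc1>>C[c:7]1[n:4][n:3][o:1][c:9]1Cc1ccccc1`. The three-atom partner is `[N-:4]=[N+:3]=[O:1]` in all five members, with O1 at one end, N3 in the middle and N4 at the other end. The alkyne is `CC#CCc1ccccc1` in the benzyl member, `CC#Cc1ccc(C)cc1` in the 4-methylphenyl member, `CC#CC1OCCO1` in the 1,3-dioxolan-2-yl member, `CC#Cc1cc(F)cc(F)c1` in the 3,5-difluorophenyl member and `CC#Cc1ccc(Br)cc1` in the 4-bromophenyl member.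

All five share one bond change as drawn. Two bonds form, O1-C9 and N4-C7, and the drawing shows none breaking. O1 goes to the carbon that bears the varied group, and N4 goes to C7, which bears a methyl group in every member. The product ring holds O1, N3, N4, C7 and C9, with C7 and C9 still bonded to each other. At the transition state of each member the reacting atoms form a ring of five atoms.

What differs lies entirely on the far side of C9, and the members fall into groups by the atom attached there. In the 4-methylphenyl, 3,5-difluorophenyl and 4-bromophenyl members, C9 is bonded directly to a carbon of a phenyl ring. In 4-methylphenyl and 4-bromophenyl one substituent stands on the ring carbon across from that attachment point, while in 3,5-difluorophenyl two fluorines stand on the carbons one step to either side of that ring carbon. In the benzyl member a methylene carbon lies between C9 and the phenyl ring. The 1,3-dioxolan-2-yl group is itself a ring of five atoms with two oxygens, attached through the carbon between them. How high is the barrier for each group, and which other quantity changes with it from member to member?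

Turning to energies, the level here is ωB97M-V/def2-TZVP//B3LYP-D3(BJ)/def2-SVP in the gas phase and the kind of energy electronic energy, save where another is named; a barrier is measured from the complex of the two partners. Set side by side, the barrier in electronic energy above the complex of the two partners at ωB97M-V/def2-TZVP//B3LYP-D3(BJ)/def2-SVP in the gas phase for the benzyl member, 31.6 kcal/mol, and that for the 4-methylphenyl member, 32.6 kcal/mol, are about the same. A second pairing brings the group with two ring oxygens against the group with two fluorines, and here the barrier in electronic energy above the complex of the two partners at ωB97M-V/def2-TZVP//B3LYP-D3(BJ)/def2-SVP in the gas phase for the 1,3-dioxolan-2-yl member, 31.7 kcal/mol, is lower than that for the 3,5-difluorophenyl member, 33.1 kcal/mol. The group with bromine remains, and the calculation arrives at a 33.0 kcal/mol barrier in electronic energy above the complex of the two partners at ωB97M-V/def2-TZVP//B3LYP-D3(BJ)/def2-SVP in the gas phase for the 4-bromophenyl member. Over the five values there is a range of 1.5 kcal/mol between the lowest and the highest value of the barrier in electronic energy above the complex of the two partners at ωB97M-V/def2-TZVP//B3LYP-D3(BJ)/def2-SVP in the gas phase in the series.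

The other quantities are best taken one at a time. For all that concerns bonds and atoms, by bond order is meant the Wiberg bond order in the IAO basis, by charge the IAO charge, at B3LYP-D3(BJ)/def2-SVP. How far have the two new bonds come at the saddle point? The transition state is early in all five members, and on average the two forming bonds stand at 26% of their change in bond order at the transition state of the benzyl member. For comparison, on average the two forming bonds stand at 26% of their change in bond order at the transition state of the 3,5-difluorophenyl member.

Next comes a single distance, the new bond at the carbon with the methyl group. The optimised structures have N4-C7 at 2.05 Å at the transition state of the benzyl member, N4-C7 at 2.01 Å at the transition state of the 4-methylphenyl member and N4-C7 at 2.05 Å at the transition state of the 1,3-dioxolan-2-yl member. The two remaining members have N4-C7 at 2.02 Å at the transition state of the 3,5-difluorophenyl member and N4-C7 at 2.01 Å at the transition state of the 4-bromophenyl member.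

How evenly do the two new bonds develop? The calculation reports a synchronicity of 0.86 at the transition state of the benzyl member, a synchronicity of 0.82 at the transition state of the 4-methylphenyl member and a synchronicity of 0.88 at the transition state of the 1,3-dioxolan-2-yl member. The other two members carry a synchronicity of 0.84 at the transition state of the 3,5-difluorophenyl member and a synchronicity of 0.83 at the transition state of the 4-bromophenyl member.

C9 carries the varied group and is the atom that takes up O1. The next quantity is its charge. In rising order of the charge on C9 at the transition state: the 1,3-dioxolan-2-yl member, -0.05 e; the 3,5-difluorophenyl member, -0.01 e, and the 4-bromophenyl member, -0.01 e, and the 4-methylphenyl member, -0.01 e, and the benzyl member, 0.00 e, about the same.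

Last comes the reaction energy of each member, and the benzyl member ends in `Cc1nnoc1Cc1ccccc1`. The calculation assigns a reaction energy for the benzyl member of -43.2 kcal/mol in electronic energy between the minima at the two ends of the path at ωB97M-V/def2-TZVP//B3LYP-D3(BJ)/def2-SVP in the gas phase. The product `Cc1ccc(-c2onnc2C)cc1` comes with a reaction energy for the 4-methylphenyl member of -42.4 kcal/mol in electronic energy between the minima at the two ends of the path at ωB97M-V/def2-TZVP//B3LYP-D3(BJ)/def2-SVP in the gas phase. With `Cc1nnoc1C1OCCO1` goes a reaction energy for the 1,3-dioxolan-2-yl member of -43.0 kcal/mol in electronic energy between the minima at the two ends of the path at ωB97M-V/def2-TZVP//B3LYP-D3(BJ)/def2-SVP in the gas phase. Behind the product `Cc1nnoc1-c1cc(F)cc(F)c1` stands a reaction energy for the 3,5-difluorophenyl member of -41.3 kcal/mol in electronic energy between the minima at the two ends of the path at ωB97M-V/def2-TZVP//B3LYP-D3(BJ)/def2-SVP in the gas phase. The product `Cc1nnoc1-c1ccc(Br)cc1` has a reaction energy for the 4-bromophenyl member of -41.5 kcal/mol in electronic energy between the minima at the two ends of the path at ωB97M-V/def2-TZVP//B3LYP-D3(BJ)/def2-SVP in the gas phase. Does the reaction energy go along with the barrier here? Among the five members, in every pair that differs in both, the lower barrier in electronic energy above the complex of the two partners at ωB97M-V/def2-TZVP//B3LYP-D3(BJ)/def2-SVP in the gas phase goes with the lower reaction energy between the minima at the two ends of the path.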